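In `Fc1ccccc1[C:8]#[N+:6][S-:1].c1coc([CH:5]=[CH2:3])n1>>Fc1ccccc1[C:8]1=[N:6][S:1][CH2:3][C@H:5]1c1ncco1`, C8 carries a fluorophenyl ring and a triple bond to N6, and N6, with its formal positive charge, bears S1, with its formal negative charge. On the other partner, C5 carries an oxazole ring through its attachment at the ring carbon between oxygen and nitrogen, while C3 is the unsubstituted methylene end of the vinyl group. As drawn, from left to right, this step is a 1,3-dipolar cycloaddition of a nitrile sulfide to an alkene. The new bonds are C8-C5 and S1-C3. C5-C3 drops to a single bond, and C8-N6 drops to a double bond. The product holds a five-membered ring with one nitrogen atom and one sulfur atom.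

The forecaster reasoned that giving up a high-energy dipole and an alkene pi bond for two ordinary sigma bonds should release a great deal of energy. The forecaster judged both partners activated and expected an early, asynchronous transition structure. The oxazole next to the aryl-bearing carbon should raise the barrier a little, but the forecaster expected that activation to keep it down.

Now the height of the climb. What follows is electronic energy at ωB97M-V/def2-TZVP on geometries from B3LYP-D3(BJ)/def2-SVP in the gas phase wherever nothing else is named, with each barrier counted from the separated molecules. The calculation gives a 5.9 kcal/mol barrier in electronic energy above the separated molecules at ωB97M-V/def2-TZVP//B3LYP-D3(BJ)/def2-SVP in the gas phase. The blind forecast of 13.0 kcal/mol for the barrier in electronic energy above the separated molecules at ωB97M-V/def2-TZVP//B3LYP-D3(BJ)/def2-SVP in the gas phase lies 7.1 kcal/mol over the calculated value.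

Other kinds of energy can be quoted for the same saddle point. Zero-point energy enters next, with a 6.6 kcal/mol barrier in electronic energy with zero-point energy above the separated molecules at ωB97M-V/def2-TZVP//B3LYP-D3(BJ)/def2-SVP in the gas phase. Enthalpy comes with a 6.2 kcal/mol barrier in enthalpy above the separated molecules at ωB97M-V/def2-TZVP//B3LYP-D3(BJ)/def2-SVP in the gas phase. The free energy of activation is the free energy of the saddle point minus that of the separated reactants in their standard state, the quantity that enters the rate constant of transition state theory. The harmonic treatment yields a 19.5 kcal/mol barrier in free energy (harmonic, 1 atm) above the separated molecules at ωB97M-V/def2-TZVP//B3LYP-D3(BJ)/def2-SVP in the gas phase. Treating the low modes differently yields a 20.6 kcal/mol barrier in free energy (low modes after Grimme, 1 atm) above the separated molecules at ωB97M-V/def2-TZVP//B3LYP-D3(BJ)/def2-SVP in the gas phase. A change of standard state brings a 17.6 kcal/mol barrier in free energy (harmonic, 1 M) above the separated molecules at ωB97M-V/def2-TZVP//B3LYP-D3(BJ)/def2-SVP in the gas phase. Both changes at once bring an 18.8 kcal/mol barrier in free energy (low modes after Grimme, 1 M) above the separated molecules at ωB97M-V/def2-TZVP//B3LYP-D3(BJ)/def2-SVP in the gas phase.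

The same geometries can also be taken to other levels of theory. The barrier in electronic energy above the separated molecules in the gas phase, always with the saddle point and the minima on both sides as optimised at B3LYP-D3(BJ)/def2-SVP, comes to 2.6 kcal/mol at B3LYP-D3(BJ)/def2-SVP, 5.7 kcal/mol at B3LYP-D3(BJ)/def2-TZVP, 8.9 kcal/mol at ωB97X-D/def2-TZVP and 5.9 kcal/mol at ωB97M-V/def2-TZVP. Two of these values can then be held against the level of the geometries. Set against B3LYP-D3(BJ)/def2-SVP, B3LYP-D3(BJ)/def2-TZVP//B3LYP-D3(BJ)/def2-SVP raises the barrier, counted from the separated molecules, by 3.1 kcal/mol, both in electronic energy in the gas phase. Set against B3LYP-D3(BJ)/def2-SVP, ωB97X-D/def2-TZVP//B3LYP-D3(BJ)/def2-SVP raises the barrier, counted from the separated molecules, by 6.4 kcal/mol, both in electronic energy in the gas phase.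

Now where the step leads. The step shows a -31.1 kcal/mol reaction energy in electronic energy between the minima at the two ends of the path at B3LYP-D3(BJ)/def2-SVP in the gas phase. The same path has a -42.0 kcal/mol reaction energy in electronic energy between the minima at the two ends of the path at ωB97M-V/def2-TZVP//B3LYP-D3(BJ)/def2-SVP in the gas phase. The free molecules give a -49.0 kcal/mol reaction energy in electronic energy between the separate, relaxed molecules of the two sides at ωB97M-V/def2-TZVP//B3LYP-D3(BJ)/def2-SVP in the gas phase. The blind forecast of -44.0 kcal/mol for the reaction energy in electronic energy between the separate, relaxed molecules of the two sides at ωB97M-V/def2-TZVP//B3LYP-D3(BJ)/def2-SVP in the gas phase lies 5.0 kcal/mol over the calculated value.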